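Note to self, groups on and next to the reacting atoms, straight off the drawing: `CC[N+:8](=[CH2:7])[C-:6](C#N)[C:9](C1CCCC1)=[O:1]>>CC[N:8]1[CH2:7][O:1][C:9](C2CCCC2)=[C:6]1C#N`. As drawn, from left to right, this step is a ring closure of an acyl azomethine ylide to a 4-oxazoline. In the reactant, N8 has a formal positive charge and carries an ethyl group, a double bond to the methylene end C7, and a single bond to C6. C6 has a formal negative charge and carries the cyano group. C6 is also bonded to C9, the carbonyl carbon, which bears a cyclopentyl group and the double bond to O1. The one ring in the reactant is that cyclopentyl group. Now the bond changes, as drawn. C7-O1 forms, joining the methylene end to the carbonyl oxygen. N8-C7 drops to a single bond. C9-O1 drops to a single bond. C6-C9 rises to a double bond. The product has a five-membered ring, made up of N8, C7, O1, C9 and C6. C7 is now a methylene carbon between N8 and O1. The product carries no formal charges as drawn. The barriers told here are electronic energies, all at B3LYP-D3(BJ)/def2-SVP; the geometries are those optimised in the gas phase, and a solvent model enters by single-point energies on them; a barrier is counted from the reactant at its lowest located minimum. This step has a barrier of 10.4 kcal/mol in a conductor-like polarizable continuum model of acetonitrile and one of 9.9 kcal/mol in the SMD (solvation model based on density) continuum model of acetonitrile; the shift with the change of model is -0.5 kcal/mol. Among the steps counted for the class, 55 in all, this change of model moves the barrier by -0.5 kcal/mol in the median; -0.7 kcal/mol to -0.4 kcal/mol covers eight of ten steps; this step belongs to those counted and lies within that span. When a further step of the class is taken up, the barrier in the SMD model of acetonitrile is estimated as the one in the conductor-like model of acetonitrile less 0.5 kcal/mol; the margin on that is 0.2 kcal/mol (so far does the span reach from its median); no error of a continuum model is in that margin, only the spread of the shift. Put to this step, the rule gives 10.4 kcal/mol less 0.5 kcal/mol, or 9.9 kcal/mol: to the tenth the barrier computed in the SMD model of acetonitrile; without the 0.5 kcal/mol of the rule the gap is 0.5 kcal/mol.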